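Question: how does the transfer of two hydrogen atoms from `NCO` to `NN=O` run along its path, where does the transition state lie, and what does the climb cost?

The answer starts with the drawn structures. In `N[CH2:6][OH:10]` the carbon C6 carries an amino group, the hydroxyl oxygen O10 and the hydrogen H6, and O10 carries H10. In `[O:1]=[N:7][NH2:3]` the nitrogen N7 is doubly bonded to O1 and singly bonded to the amino nitrogen N3. The products are `[OH:1][NH:7][NH2:3]` and `N[CH:6]=[O:10]`. H6-C6 breaks and N7-H6 forms. H10-O10 breaks and O1-H10 forms. C6-O10 rises to a double bond, and N7-O1 drops to a single bond. The reacting atoms C6, H6, N7, O1, H10 and O10 form a ring of six atoms at the transition state.

From these structures alone a forecaster tried to foresee the course. The forecaster reasoned that the amino group and the hydroxyl group on C6 push electron density onto the carbon, so that H6 should leave readily as a hydride. It reasoned that N7 would accept this hydride in spite of its own amino substituent. The forecaster thought that O1 would take up H10 only once hydride had begun to arrive at N7, so the carbon-hydrogen bond was expected to stretch first and the hydroxyl hydrogen to go over afterwards. On the shape of the path the committed guess was that it would run in two stages. The forecaster expected a transition state midway between the two ends. With a willing hydrogen on carbon, a good acceptor and H10 already leaning toward O1, the forecaster expected a barrier of middling height.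

Now the calculation. Two conventions are needed for what comes next: by bond order is meant the Wiberg bond order in the IAO basis, by charge the IAO charge, and the level is B3LYP-D3(BJ)/def2-SVP in the gas phase and the energies are given in electronic energy, unless something else is named; a barrier is counted from the complex of the two partners.

The place to look at on the way from the reactant end is the top of the path, with both hydrogen atoms between their old and new partners: at 37% of the stretch of the path in which the bonds change the electronic energy at B3LYP-D3(BJ)/def2-SVP in the gas phase is 34.9 kcal/mol above the complex of the two partners, with N7-H6 at 1.26 Å (bond order 0.53), O1-H10 at 1.40 Å (0.27), H6-C6 at 1.39 Å (0.39), H10-O10 at 1.07 Å (0.61). The climb to this point is a 34.9 kcal/mol barrier in electronic energy above the complex of the two partners at B3LYP-D3(BJ)/def2-SVP in the gas phase. A single-point energy on the same geometry gives a 41.6 kcal/mol barrier in electronic energy above the complex of the two partners at ωB97M-V/def2-TZVP//B3LYP-D3(BJ)/def2-SVP in the gas phase. The blind forecast of 24.0 kcal/mol for the barrier in electronic energy above the complex of the two partners at B3LYP-D3(BJ)/def2-SVP in the gas phase was 10.9 kcal/mol too low.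

Where does the top lie among the bond changes? As to its position, the blind forecast that the transition state would be central holds: judged by how far the bond changes have come, the transition state is central.

Do the two hydrogen atoms move one after the other? Turning to the sequence: the forecast that H6-C6 would change before H10-O10 along the path has the numbers leaning its way: they put H6-C6 ahead, though not by enough on every measure for a firm call. On the number of stages the finding is plain: the forecast that the path would run in two stages does not hold: the path has a single stage.

What remains is the product end of the stretch, where the thing to look at is the distance of each hydrogen from the atom it has left: at 97% of the stretch of the path in which the bonds change the electronic energy at B3LYP-D3(BJ)/def2-SVP in the gas phase is 4.9 kcal/mol above the complex of the two partners, with N7-H6 at 1.03 Å (bond order 0.90), O1-H10 at 0.99 Å (0.76), H6-C6 at 2.14 Å (0.02), H10-O10 at 1.65 Å (0.12).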